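`C=[C:6]=[CH2:7].C[O:5][C:1](=O)CN`

The ester carbon C1 of glycine methyl ester, `C[O:5][C:1](=O)CN`, bears a carbonyl oxygen, the methoxy oxygen O5 and an aminomethyl group, while the central carbon C6 of allene, `C=[C:6]=[CH2:7]`, bears two double bonds, one of them to the methylene end C7; the reaction as drawn is `C=[C:6]=[CH2:7].C[O:5][C:1](=O)CN>>C=[C:6]([O:5]C)[CH2:7][C:1](=O)CN`. Sorted by what happens to the bonds, this step stands with steps that start from two molecules, from a public data set, recomputed alike, in which likewise a carbon-carbon bond forms, a carbon-oxygen bond forms, a carbon-oxygen bond breaks and a carbon-carbon double bond becomes a single bond. Membership goes by the changing bonds and by which of them share an atom, not by what else the molecules bear; the largest member has 10 non-hydrogen atoms. Hydrogen is the one other substituent on the allene: C7 carries two hydrogens, C6 none, and the second end carbon two. O5 carries a methyl group. The amino group is a primary one and stands one carbon away from C1. C7-C1 forms, a new bond from the methylene end of allene to the ester carbon. C1-O5 breaks and C6-O5 forms, which passes the methoxy group from C1 to C6. C7-C6 drops to a single bond. At the saddle point, C1, O5, C6 and C7 form a ring of four atoms. What is new in the product is a ketone at C1, now bonded to C7, a methylene C7 linking that ketone to C6, and an enol ether at C6, which bears the methoxy oxygen O5 and its double bond to the unlabelled methylene end. On geometries from B3LYP-D3(BJ)/def2-SVP throughout: electronic energies in the gas phase, with barriers from the separated molecules. This step's barrier reads 56.6 kcal/mol at B3LYP/def2-SVP and 49.7 kcal/mol at B3LYP-D3(BJ)/def2-SVP, a move by -6.9 kcal/mol. Among the 179 steps of its class computed alike the median move is -6.4 kcal/mol; between -8.1 kcal/mol and -5.2 kcal/mol lie eight of ten: this step lies inside that span. Take the barrier at B3LYP/def2-SVP of a next step computed alike and add the median of its class; the barrier at B3LYP-D3(BJ)/def2-SVP should lie within 1.7 kcal/mol of that: eight of ten or more of the counted steps lay inside. If nothing is added, this step's barrier at B3LYP/def2-SVP is 6.9 kcal/mol off the one at B3LYP-D3(BJ)/def2-SVP; adding the median gives 50.2 kcal/mol and leaves 0.5 kcal/mol: within the allowance. The 179 steps counted include this step.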